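The bonds to be made and broken between the labelled atoms can be read off the drawing `N[C:2](=O)[O:3]N[CH:7]=[O:8]>>N[C:2](=O)[O:8][C@@H:7]1N[O:3]1`. The bonds that change in this step: two carbon-oxygen bonds form, a carbon-oxygen bond breaks and a carbon-oxygen double bond becomes a single bond; the members of its class, steps that start from one molecule, drawn from two public data sets and recomputed here, share this pattern. Of a structure only the changing bonds, and which of them have an atom in common, decide on membership; 10 non-hydrogen atoms is the largest member's size. By label, C7-O3 forms and C2-O8 forms, while C2-O3 breaks and C7-O8 drops to a single bond. The reactant is one open chain with no formal charge on any atom. C2 is a carbonyl carbon that carries an amino group and its own doubly bonded oxygen, and it is tied through O3 to a nitrogen. That nitrogen bears one hydrogen and a formyl group. C7 is the formyl carbon, with one hydrogen and its double bond to O8. O3 has two neighbours, C2 and the nitrogen, whereas O8 is bonded to C7 alone. One molecule goes in and an isomer comes out, with nothing added or lost. At the saddle point the reacting atoms form a ring of four atoms. The product holds a new three-membered ring of C7, O3 and the nitrogen, an oxaziridine. C7 is now a stereocentre bearing its hydrogen, O3, the ring nitrogen and O8, and O8 links C7 to C2, which keeps its amino group and carbonyl oxygen. Barriers from the minimum at the reactant end of the path, in electronic energy, in the gas phase, on geometries optimised at B3LYP-D3(BJ)/def2-SVP. Between B3LYP/def2-SVP and B3LYP-D3(BJ)/def2-SVP this step's barrier moves by -0.7 kcal/mol: from 71.9 kcal/mol to 71.2 kcal/mol. In its class, 72 steps computed alike, the same change comes to -0.2 kcal/mol in the median and to between -0.8 kcal/mol and +0.4 kcal/mol in eight of ten: this step lies inside that span. A small median move, -0.2 kcal/mol: the allowance is what to mind; for a next step of this class computed alike, add the class's median to its barrier at B3LYP/def2-SVP and allow 0.6 kcal/mol either way for the barrier at B3LYP-D3(BJ)/def2-SVP: of the steps counted, eight of ten or more bear that out. This step's own barriers, 71.9 kcal/mol at B3LYP/def2-SVP and 71.2 kcal/mol at B3LYP-D3(BJ)/def2-SVP, differ by 0.7 kcal/mol; the class's median added gives a sum of 71.7 kcal/mol, 0.5 kcal/mol away: within the allowance. This step is itself among the 72 steps counted.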